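In `C[N+:9](=[CH2:6])[CH-:7]/[CH:10]=[C:3](/c1ccc(Br)cc1)[CH3:5]>>C[N:9]([CH3:6])/[CH:7]=[CH:10]\[C:3](c1ccc(Br)cc1)=[CH2:5]` the bonds to be made and broken are two bonds to hydrogen: H5-C6 forms and H5-C5 breaks. The step drawn here, read from left to right, is a [1,6] shift of hydrogen from a methyl group, cis to the dipole on the far carbon of the vinyl group, to the methylene end of a vinyl azomethine ylide, giving an N-methyl-1-aminodiene. The atom H5 leaves C5, the methyl carbon attached to C3, which also bears the bromophenyl ring, and it arrives at C6, the methylene carbon attached to N9. In the drawn structures C5-C3 rises to a double bond and C10-C7 rises to a double bond, while C3-C10 drops to a single bond and N9-C6 drops to a single bond. The reactant carries a formal positive charge on N9 and a formal negative charge on C7; the product carries neither.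

The saddle point and the minima on both sides were optimised at B3LYP-D3(BJ)/def2-SVP in gas phase, and every other level discussed here is a single point on those structures. How high is the barrier for carrying H5 from C5 to C6? What energy separates reactant and product? And how far do these two numbers differ from level to level?

Unless the sentence names something else, read every energy as electronic energy at B3LYP-D3(BJ)/def2-SVP in the gas phase and every barrier as measured from the reactant at its lowest located minimum. The calculation finds a barrier that comes to 6.4 kcal/mol above the reactant at its lowest located minimum, in electronic energy at B3LYP-D3(BJ)/def2-SVP in the gas phase. For the step as a whole it yields a reaction energy of -18.1 kcal/mol between the reactant and the product, each at its lowest located minimum, in electronic energy at B3LYP-D3(BJ)/def2-SVP in the gas phase.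

The single points open with B3LYP-D3(BJ)/6-31G(d), the same functional on another basis set. The hydrogen transfer now comes with a barrier that comes to 6.1 kcal/mol above the reactant at its lowest located minimum, in electronic energy at B3LYP-D3(BJ)/6-31G(d)//B3LYP-D3(BJ)/def2-SVP in the gas phase. Beside it stands a reaction energy of -19.6 kcal/mol between the reactant and the product, each at its lowest located minimum, in electronic energy at B3LYP-D3(BJ)/6-31G(d)//B3LYP-D3(BJ)/def2-SVP in the gas phase. From B3LYP-D3(BJ)/def2-SVP to B3LYP-D3(BJ)/6-31G(d)//B3LYP-D3(BJ)/def2-SVP the barrier, counted from the reactant at its lowest located minimum, moves by 0.3 kcal/mol: the two values count as about the same; both barriers are in electronic energy in the gas phase.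

A second functional enters with M06-2X/6-31G(d), on that same basis set. Here the step has a barrier that comes to 6.0 kcal/mol above the reactant at its lowest located minimum, in electronic energy at M06-2X/6-31G(d)//B3LYP-D3(BJ)/def2-SVP in the gas phase. The two ends of the step are separated by a reaction energy of -23.2 kcal/mol between the reactant and the product, each at its lowest located minimum, in electronic energy at M06-2X/6-31G(d)//B3LYP-D3(BJ)/def2-SVP in the gas phase. From B3LYP-D3(BJ)/def2-SVP to M06-2X/6-31G(d)//B3LYP-D3(BJ)/def2-SVP the barrier, counted from the reactant at its lowest located minimum, moves by 0.4 kcal/mol: the two values count as about the same; both barriers are in electronic energy in the gas phase.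

The next level pairs that functional with a different basis set. The computed step shows a barrier that comes to 8.7 kcal/mol above the reactant at its lowest located minimum, in electronic energy at M06-2X/def2-TZVP//B3LYP-D3(BJ)/def2-SVP in the gas phase. Its energy balance is a reaction energy of -21.2 kcal/mol between the reactant and the product, each at its lowest located minimum, in electronic energy at M06-2X/def2-TZVP//B3LYP-D3(BJ)/def2-SVP in the gas phase. From B3LYP-D3(BJ)/def2-SVP to M06-2X/def2-TZVP//B3LYP-D3(BJ)/def2-SVP the barrier, counted from the reactant at its lowest located minimum, rises by 2.3 kcal/mol; both barriers are in electronic energy in the gas phase.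

A third functional, at PBE0-D3(BJ)/def2-SVP, returns to the basis set of the optimisation. The transfer of H5 then has a barrier that comes to 4.5 kcal/mol above the reactant at its lowest located minimum, in electronic energy at PBE0-D3(BJ)/def2-SVP//B3LYP-D3(BJ)/def2-SVP in the gas phase. For reactant and product the calculation has a reaction energy of -18.5 kcal/mol between the reactant and the product, each at its lowest located minimum, in electronic energy at PBE0-D3(BJ)/def2-SVP//B3LYP-D3(BJ)/def2-SVP in the gas phase. From B3LYP-D3(BJ)/def2-SVP to PBE0-D3(BJ)/def2-SVP//B3LYP-D3(BJ)/def2-SVP the barrier, counted from the reactant at its lowest located minimum, falls by 1.9 kcal/mol; both barriers are in electronic energy in the gas phase.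

The remaining level is ωB97M-V/def2-TZVP. On the same structures the step comes with a barrier that comes to 7.6 kcal/mol above the reactant at its lowest located minimum, in electronic energy at ωB97M-V/def2-TZVP//B3LYP-D3(BJ)/def2-SVP in the gas phase. Its energy balance stands at a reaction energy of -23.8 kcal/mol between the reactant and the product, each at its lowest located minimum, in electronic energy at ωB97M-V/def2-TZVP//B3LYP-D3(BJ)/def2-SVP in the gas phase. From B3LYP-D3(BJ)/def2-SVP to ωB97M-V/def2-TZVP//B3LYP-D3(BJ)/def2-SVP the barrier, counted from the reactant at its lowest located minimum, rises by 1.2 kcal/mol; both barriers are in electronic energy in the gas phase.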